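Student: Which bonds have to be broken and made in `C[C@@H:4]1[CH:2]=[C:9](c2ccccc2F)[CH2:3][C:5]1=[O:6]>>C/[CH:4]=[CH:2]/[C:9](c1ccccc1F)=[CH2:3].[C-:5]#[O+:6]`, and how far does the barrier of this step depend on the kind of calculation?

Tutor: Two bonds have to be broken, C4-C5 and C3-C5, and no new connection between atoms has to be made. The step drawn here, read from left to right, is a cheletropic loss of carbon monoxide from a cyclic ketone to a diene.

Take the reactant, `C[C@@H:4]1[CH:2]=[C:9](c2ccccc2F)[CH2:3][C:5]1=[O:6]`, atom by atom. Its ring has five atoms, C5, C4, C2, C9 and C3 in that sequence, with C3 joined back to C5. C5 is the ketone carbon and carries O6 by a double bond. Its two ring neighbours are C4 and C3, the two atoms it has to leave. C4 bears one hydrogen and a methyl group, and it is the one stereocentre of the molecule. C3 is a methylene group standing between C5 and C9. C2 bears one hydrogen and is joined to C9 by the ring's one double bond. C9 carries a phenyl ring with a fluorine on the carbon next to the point of attachment.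

With C4-C5 and C3-C5 broken, C5 departs with O6 as `[C-:5]#[O+:6]`, where C5-O6 is drawn as a triple bond, with a formal negative charge on C5 and a formal positive charge on O6. The ring is gone, and the open chain that remains is `[CH2:3]=[C:9](/[CH:2]=[CH:4]/C)c1ccccc1F`. C4-C2 rises to a double bond, C9-C3 rises to a double bond, and C2-C9 drops to a single bond. C3 is now a terminal methylene group, and C4 is no longer a stereocentre: its methyl group and C9 stand on opposite sides of the new double bond as drawn.

On geometries from B3LYP-D3(BJ)/def2-SVP throughout: electronic energies in the gas phase, with barriers from the reactant at its lowest located minimum. From B3LYP/def2-SVP to B3LYP-D3(BJ)/def2-SVP this step's barrier goes from 54.6 kcal/mol to 53.9 kcal/mol: by -0.7 kcal/mol. The 378 steps of its class computed alike show -1.1 kcal/mol in the median for that change, eight of ten between -1.8 kcal/mol and -0.6 kcal/mol: this step lies inside that span. The barrier at B3LYP/def2-SVP with the class's median added came within 0.7 kcal/mol of the barrier at B3LYP-D3(BJ)/def2-SVP in eight of ten or more of these steps: allow for as much on a next step of the class. For this step too the sum came within the allowance: 53.5 kcal/mol, 0.4 kcal/mol from its barrier at B3LYP-D3(BJ)/def2-SVP.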